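`CS[C:8](=[S:4])[O:3][c:1]1ccccc1-c1ccc(Br)cc1>>CS[C:8]([S:4][c:1]1ccccc1-c1ccc(Br)cc1)=[O:3]`

`COC(=O)Oc1cccc[c:1]1[O:3][C:8](SC)=[S:4]>>COC(=O)Oc1cccc[c:1]1[S:4][C:8](SC)=[O:3]`

Each of the two reactions drawn here, read from left to right, is a 1,3 shift of an aryl group from oxygen to sulfur in O-aryl thiono compounds.

What stays the same in the 4-bromophenyl member and the methoxycarbonyloxy member is the reacting core. Each reactant is built on a benzene ring whose carbon C1 carries O3. O3 is joined to C8, a thiocarbonyl carbon that holds a double bond to S4 and a single bond to a methylthio group. In both reactions the new bond C1-S4 forms and C1-O3 breaks. O3-C8 rises to a double bond, and C8-S4 drops to a single bond. The methylthio group remains on C8 throughout.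

The one group that is changed stands on the ring carbon next to C1. In the 4-bromophenyl member, that ring carbon bears a second benzene ring, joined directly through a carbon-carbon bond, with the bromine atom at the position opposite that link. In the methoxycarbonyloxy member, the same ring carbon bears an oxygen atom linked to a carbonyl carbon, which in turn carries a methoxy group. The changed group is thus attached next to a reacting atom, and none of its own bonds form or break. The products are isomers of the reactants: in each, the benzene ring is bonded through C1 to S4, and C8 is a carbonyl carbon with O3 as its oxygen, flanked by S4 and the sulfur of the methylthio group.

No lower barrier is named where the two lie within 1.0 kcal/mol; each structure is the one optimised in the gas phase, with the solvent model added by a single-point calculation; the barriers are given in electronic energy, all of them at B3LYP-D3(BJ)/def2-SVP; for either member a barrier is the height above the reactant at its lowest located minimum.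

For the 4-bromophenyl member the barrier in the gas phase is 40.8 kcal/mol, for the methoxycarbonyloxy member it is 42.5 kcal/mol; the gap is 1.7 kcal/mol, and the lower barrier is the 4-bromophenyl member's.

The 4-bromophenyl member comes to a barrier of 41.4 kcal/mol in a conductor-like polarizable continuum model of toluene, the methoxycarbonyloxy member to one of 42.3 kcal/mol; the gap, 0.9 kcal/mol, is too close to call.

The 4-bromophenyl member's barrier moves by +0.6 kcal/mol from the gas phase to the conductor-like model of toluene, the methoxycarbonyloxy member's by -0.2 kcal/mol; the methoxycarbonyloxy member's barrier less the 4-bromophenyl member's makes a gap of +1.7 kcal/mol before the change and of +0.9 kcal/mol after, a move of 0.8 kcal/mol.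

Taking the counted pairs of the class together, 160 pairs of 145 reactions, by size, the median move is 0.2 kcal/mol for a barrier and 0.1 kcal/mol for a gap, and eight gaps of ten move by 0.3 kcal/mol or less; 41 of the pairs have a gap that is called in the gas phase: in the conductor-like model of toluene the order is kept in 33 of these, turned round in none and too close to call in 8; the class's count takes in this pair too.

Should a further pair of this class come up, the estimate of the gap in the conductor-like model of toluene is the gap in the gas phase, to within 0.3 kcal/mol in eight cases of ten; a barrier by itself moves by 0.2 kcal/mol in the median, at least twice as far as a gap (0.1 kcal/mol); none of these numbers says how accurate the continuum model is.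

This pair's gap moves by 0.8 kcal/mol, beyond the allowance of 0.3 kcal/mol; the order of the two is called in the gas phase and too close to call in the conductor-like model of toluene.

How often such an estimate holds was counted on some computed cases of the class; for further cases it may hold less often.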